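Question: follow the addition of `[CH:8]#[N+:7][NH-:3]` to `O=[N+]([O-])/[CH:5]=[CH:4]/C1CC1` along its computed path and say where the barrier stands and how the two new bonds develop.

At the reactant end nothing has changed yet, and the drawn structures tell what must happen. The three-atom partner is a chain C8, N7, N3: C8 carries one hydrogen and is drawn with a triple bond to the positively charged N7, and N3 is the negatively charged end with its own hydrogen. The other partner is an alkene, C4 and C5, with the cyclopropyl ring on C4 and the nitro group on C5. The product is `O=[N+]([O-])[C@H:5]1[NH:3][N:7]=[CH:8][C@@H:4]1C1CC1`, a ring of five atoms in which C8 is joined to C4 and N3 to C5. Two bonds form: C8-C4 is a new bond, and N3-C5 is a new bond. C8-N7 drops to a double bond, and C4-C5 drops to a single bond. In the product the nitro group sits on the carbon next to the nitrogen that bears hydrogen, and the cyclopropyl ring on the carbon next to C8. At the transition state the reacting atoms form a ring of five atoms.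

Three things are open. Does the path have an intermediate on it? Where on the path does the transition state lie? How long are the two forming bonds at points along the way, and what are their bond orders there?

Two conventions come before any number. For the energies, unless something else is named, an energy here is an electronic energy at B3LYP-D3(BJ)/def2-SVP in the gas phase, and a barrier is counted from the complex of the two partners. For the bonding, bond orders are Wiberg bond orders in the IAO basis and charges are IAO charges.

On the number of stages, the path runs in one stage.

Now the path itself, beginning on the reactant side of the summit, where the two gaps between the partners are the thing to look at. In the calculation, 26% into the stretch of the path in which the bonds change, the electronic energy at B3LYP-D3(BJ)/def2-SVP in the gas phase stands at 10.5 kcal/mol above the complex of the two partners; C8-C4 is 2.31 Å long (bond order 0.22), N3-C5 is 2.54 Å long (0.13).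

The next thing to locate is the summit. According to the computed path, the transition state lies at 33% of the stretch of the path in which the bonds change, and judged by how far the bond changes have come, the transition state is early. Its height comes out as a barrier in electronic energy above the complex of the two partners at B3LYP-D3(BJ)/def2-SVP in the gas phase that comes to 11.1 kcal/mol. A single-point energy on the same geometries yields a barrier in electronic energy above the complex of the two partners at ωB97M-V/def2-TZVP//B3LYP-D3(BJ)/def2-SVP in the gas phase that comes to 11.3 kcal/mol.

How does each new bond progress through the stretch? For the carbon-carbon bond, C8-C4 reaches half of its change at 43% of the stretch of the path in which the bonds change; for the nitrogen-carbon bond, N3-C5 reaches half of its change at 61% of that stretch.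

What remains is the product end, where the ring is to be inspected through the same two distances and the energy. The computed path shows that 98% into the stretch of the path in which the bonds change, the electronic energy at B3LYP-D3(BJ)/def2-SVP in the gas phase stands at 43.1 kcal/mol below the complex of the two partners; C8-C4 is 1.53 Å long (bond order 0.98), N3-C5 is 1.57 Å long (0.94).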